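Start with the groups on and next to the reacting atoms in this reaction, as you see it drawn: `CC(=O)c1ccc([Se@@:4](=[O:5])[C@@H:9](C)[CH3:6])cc1>>CC(=O)c1ccc([Se:4][OH:5])cc1.C[CH:9]=[CH2:6]`. The step drawn here, read from left to right, is a selenoxide syn elimination. What does Se4 carry? It has three partners: O5 by a double bond, C9 by a single bond, and a benzene ring with an acetyl group para to the selenium. And C9? That carbon is the central carbon of an isopropyl group: it bears one hydrogen and two methyl groups. One of those methyl groups is C6, and H6 is one of its three hydrogens. Which bonds change? H6-C6 breaks and H6-O5 forms, so the hydrogen passes from carbon to oxygen. C9-Se4 breaks as well, and C6-C9 rises to a double bond. One molecule gives two. What is new in the products? O5 now bears the former H6 and has a single bond to Se4, which has no carbon partner left but the ring, while C9 and C6 are the double-bonded carbons of propene.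

Barriers from the reactant at its lowest located minimum, in electronic energy, in the gas phase, on geometries optimised at B3LYP-D3(BJ)/def2-SVP. From B3LYP/def2-SVP to B3LYP-D3(BJ)/def2-SVP this step's barrier goes from 16.4 kcal/mol to 17.1 kcal/mol: by +0.7 kcal/mol. Over 67 steps of the class, computed alike, that change has a median of +0.7 kcal/mol; its middle eight tenths run from +0.1 kcal/mol to +1.1 kcal/mol: this step lies inside that span. For a next step of this class computed alike, add the class's median to its barrier at B3LYP/def2-SVP and allow 0.6 kcal/mol either way for the barrier at B3LYP-D3(BJ)/def2-SVP: it held in eight of ten or more of these steps. This step's own barriers, 16.4 kcal/mol at B3LYP/def2-SVP and 17.1 kcal/mol at B3LYP-D3(BJ)/def2-SVP, differ by 0.7 kcal/mol; the class's median added gives a sum of 17.1 kcal/mol, 0.0 kcal/mol away: within the allowance. This step is itself among the 67 steps counted. On the same geometries the more reliable ωB97M-V/def2-TZVP gives this step a barrier of 25.5 kcal/mol.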